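What could the forecaster see, and what not? It saw the drawn structures and the bonds that change, and it saw no number of the calculation. The reaction as drawn is `C[S:3][O:8][C:6]1([C:5]#[C:1]C(F)(F)F)CCC1>>C[S@:3](=[O:8])[C:1](C(F)(F)F)=[C:5]=[C:6]1CCC1`. As drawn, from left to right, this step is a [2,3]-sigmatropic rearrangement of a propargylic sulfenate to an allenyl sulfoxide. On the left, S3 is bonded to O8, O8 to C6, and C6 to C5 of the alkyne. C6 is a member of a cyclobutane ring, and C1 bears the trifluoromethyl group. On the right, C1-S3 is a new bond and C6-O8 is lost. C5-C6 rises to a double bond, and so does O8-S3. C1-C5 is drawn triple on the left and double on the right.

What might the substituents do to this shift? The forecaster reasoned that C6, a tertiary carbon in the cyclobutane, would let go of O8 readily. It argued that the trifluoromethyl group should make C1 a welcoming site for the sulfur lone pair. From these two effects the forecaster inferred that the new sulfur-carbon contact would pay for the loosening of C6-O8 before the system had gone far along the coordinate. It guessed a figure for the barrier and a figure for each of the two distances. It expected C1-S3 to be still long at the transition state and C6-O8 to be only moderately stretched, and it concluded that the transition state would be early.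

The first thing to establish is the height of the barrier, and that needs a setting. The setting, unless another is named: electronic energy, ωB97M-V/def2-TZVP//B3LYP-D3(BJ)/def2-SVP, the gas phase, with a barrier measured from the reactant at its lowest located minimum. Would a continuum medium move the barrier? Going from the gas phase to the SMD (solvation model based on density) continuum model of toluene at B3LYP-D3(BJ)/def2-SVP, in electronic energy, moves the barrier, counted from the reactant at its lowest located minimum, by 0.7 kcal/mol: the two values count as about the same. For the other medium, going from the gas phase to the SMD (solvation model based on density) continuum model of acetonitrile at B3LYP-D3(BJ)/def2-SVP, in electronic energy, lowers the barrier, counted from the reactant at its lowest located minimum, by 1.8 kcal/mol. How much hangs on the method? With the saddle point and the minima on both sides kept as optimised at B3LYP-D3(BJ)/def2-SVP, the barrier in electronic energy above the reactant at its lowest located minimum in the gas phase comes to 18.7 kcal/mol at B3LYP-D3(BJ)/def2-SVP, 22.7 kcal/mol at M06-2X/6-31G(d), 16.9 kcal/mol at PBE0-D3(BJ)/def2-SVP, 11.0 kcal/mol at PBE0-D3(BJ)/def2-TZVP and 16.0 kcal/mol at ωB97M-V/def2-TZVP. The blind forecast of 18.0 kcal/mol for the barrier in electronic energy above the reactant at its lowest located minimum at ωB97M-V/def2-TZVP//B3LYP-D3(BJ)/def2-SVP in the gas phase was 2.0 kcal/mol too high, which counts as a hit.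

Now the geometry, beginning with the forming bond. Its destination is a C1-S3 distance of 1.87 Å at the product end of the path. The optimised saddle point has a C1-S3 distance of 2.05 Å at the transition state. The forecast of 2.35 Å for C1-S3 was 0.30 Å too long.

The breaking bond starts from a C6-O8 distance of 1.42 Å at the reactant end of the path. The saddle point has a C6-O8 distance of 1.76 Å at the transition state. The forecast of 1.95 Å for C6-O8 was 0.19 Å too long.

What measure can compare the two bonds on one scale? Charges are IAO charges and bond orders are Wiberg bond orders in the IAO basis, at B3LYP-D3(BJ)/def2-SVP. The saddle point carries a bond order of 0.58 for C1-S3 at the transition state and a bond order of 0.54 for C6-O8. The three remaining links of the ring come next, with a bond order of 1.31 for C5-C6, a bond order of 1.06 for O8-S3 and a bond order of 2.12 for C1-C5.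

And the charge on the two heteroatoms? Sulfur has a charge of 0.32 e on S3 at the reactant end of the path, set against a charge of 0.80 e on S3 at the transition state. Oxygen has a charge of -0.49 e on O8 at the reactant end of the path, set against a charge of -0.65 e on O8 at the transition state.

How many stages does the path have? In the calculation, the path has a single stage. How far has each bond come at its saddle point? C1-S3 has made 75% of its change in bond order at the transition state, and C6-O8 has made 43% of its change in bond order. Which of them is in front? C1-S3 is further along than C6-O8 at the transition state. For the step as a whole, on average the two forming and breaking bonds stand at 59% of their change in bond order at the transition state, and the calculation adds a synchronicity of 0.73 at the transition state. The blind forecast that the transition state would be early does not hold: the transition state is central.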